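I start with what is drawn. The molecule is `O/N=[C:2](/[CH3:7])[CH2:1][OH:5]`. C2 is the oxime carbon. It carries a double bond to nitrogen, and that nitrogen bears a hydroxyl group. On one side of C2 sits the methyl carbon C7 with its hydrogen H7. On the other side sits the hydroxymethyl carbon C1, joined to O5, and O5 holds H5.

Now the products: `[CH2:7]=[C:2]=NO`, `[CH2:1]=[O:5]` and `[H][H]`. One molecule goes to three. I list what must happen. H7-H5 forms. C7-H7 breaks. C2-C1 breaks. O5-H5 breaks. C7-C2 rises to a double bond. C1-O5 rises to a double bond. I count the reacting atoms: H7, C7, C2, C1, O5, H5. They make a ring of six atoms at the transition state.

What would one guess from the drawing alone? The forecaster reasoned that two strong bonds to hydrogen are traded for a single hydrogen molecule while the skeleton also breaks, so it expected a very high barrier. The forecaster argued that C7 stands next to the carbon-nitrogen double bond, so the loss of its hydrogen should be helped by the growing cumulated double bond. It expected the new bond between the two hydrogens to become real only once both are largely free. C7-H7 should therefore change before H7-H5, in the forecaster's view. The forecaster judged that such a costly step should have a transition state close to the products, so it expected a late one. It also expected the hydrogen motions and the carbon-carbon scission to fall apart in time, so that the path would show two stages.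

I fix my conventions and then walk the path. For the energies, the level is B3LYP-D3(BJ)/def2-SVP in the gas phase and the energies are given in electronic energy, unless something else is named; a barrier is counted from the minimum at the reactant end of the path. For the bonds, the bond orders are of Wiberg's kind, in the IAO basis.

I stop on the way up and look at all four bonds of the ring that form or break. The calculation gives a clear snapshot: at 25% of the stretch of the path in which the bonds change the electronic energy at B3LYP-D3(BJ)/def2-SVP in the gas phase is 61.6 kcal/mol above the minimum at the reactant end of the path, with H7-H5 at 1.37 Å (bond order 0.06), C7-H7 at 1.23 Å (0.87), C2-C1 at 2.12 Å (0.74), O5-H5 at 1.01 Å (0.79).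

Next I want the top of the path. What do the two hydrogens do there, and what is left of their old partners? The calculation places the summit here: at 56% of that stretch the energy is 99.4 kcal/mol, with H7-H5 at 0.87 Å (bond order 0.61), C7-H7 at 1.65 Å (0.27), C2-C1 at 2.23 Å (0.30), O5-H5 at 1.44 Å (0.25).

Where the summit sits among the bond changes is my next question. On that, the blind forecast that the transition state would be late holds: judged by how far the bond changes have come, the transition state is late.

Now the two bonds that release the hydrogens. By the calculation, along the path O5-H5 and C7-H7 change together.

On the sequence: the blind forecast that C7-H7 would change before H7-H5 along the path has the numbers leaning its way: the bond orders put C7-H7 ahead, though not by enough on every measure for a firm call.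

How many phases does the path have? Here the forecast that the path would run in two stages does not hold: along the path the bonds change in one stage.

The height remains. For the path I have just walked, the calculation gives a barrier of 99.4 kcal/mol in electronic energy above the minimum at the reactant end of the path at B3LYP-D3(BJ)/def2-SVP in the gas phase. On the same geometries the second method gives a barrier of 110.0 kcal/mol in electronic energy above the minimum at the reactant end of the path at ωB97M-V/def2-TZVP//B3LYP-D3(BJ)/def2-SVP in the gas phase.

Against the estimate from the drawing, the blind forecast of 70.0 kcal/mol for the barrier in electronic energy above the minimum at the reactant end of the path at B3LYP-D3(BJ)/def2-SVP in the gas phase came out 29.4 kcal/mol too low.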